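Around the reacting atoms of `CC(=O)N(C)[C:2]1=[C:3](C(F)(F)F)[N:1](C)[C:9](=[O:7])[C:4]1=O>>CC(=O)N(C)[C:2](/[C:3](C(F)(F)F)=[N:1]/C)=[C:4]=O.[C-:9]#[O+:7]`, the drawing shows a methyl group on N1, a trifluoromethyl group on C3 and, on C2, a nitrogen that bears a methyl group and an acetyl group. As drawn, from left to right, this step is a loss of carbon monoxide from a pyrrole-2,3-dione to an imidoylketene. The reactant is built on a five-membered ring of N1, C3, C2, C4 and C9, with a double bond between C2 and C3. C9 carries O7 as a carbonyl oxygen and is bonded to N1 and to C4. C4 is itself a carbonyl carbon, and the two carbonyl groups are adjacent in the ring. Two bonds break, N1-C9 and C9-C4, and they are the two ring bonds of C9. The ring opens, and C9 leaves with O7 as carbon monoxide. That small product is drawn with a triple bond between C9 and O7, a formal negative charge on C9 and a formal positive charge on O7. N1-C3 rises to a double bond, which gives the imine of the open-chain product. C2-C3 drops to a single bond. C4-C2 rises to a double bond, and C4 then has double bonds to C2 and to its oxygen, which is the ketene unit. In the open-chain product, C2 links that ketene unit to the imine carbon C3, and the drawing carries no formal charges. The level is B3LYP-D3(BJ)/def2-SVP throughout, and the kind of energy is electronic; no structure was relaxed in a solvent model: each such model acts on the gas-phase geometries as they are; a barrier is counted from the reactant at its lowest located minimum. This step's barrier stands at 49.8 kcal/mol in the gas phase and at 51.7 kcal/mol in a conductor-like polarizable continuum model of toluene; that makes a shift of +1.9 kcal/mol. Looking at all 245 counted steps of this class, this change of medium moves the barrier by +2.8 kcal/mol in the median; +2.1 kcal/mol to +3.2 kcal/mol covers eight of ten steps; this step belongs to those counted and lies below that span. Should a further step of the class come up, the barrier in the gas phase plus 2.8 kcal/mol serves as the estimate of the one in the conductor-like model of toluene, in most cases within 0.7 kcal/mol (so far does the span reach from its median); what the margin covers is the shift's spread among the counted steps, not a model's error. This step's barrier by the rule is 49.8 kcal/mol plus 2.8 kcal/mol, which is 52.6 kcal/mol; computed in the conductor-like model of toluene, the barrier is 51.7 kcal/mol, a distance of 0.9 kcal/mol, outside the margin; without the 2.8 kcal/mol of the rule the gap is 1.9 kcal/mol.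

How often such an estimate holds was counted on some computed cases of the class; for further cases it may hold less often.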